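Two bonds have to break in `Cl[C:5]1=[C:9](C2CC2)[O:10][C:4](=[O:7])[C:1]1=[O:2]>>[O+:7]#[C-:4].Cl[C:5]([C:9](C1CC1)=[O:10])=[C:1]=[O:2]`: O10-C4 and C4-C1. No new bond forms anywhere. I read the ring. C5, C9, O10, C4 and C1 close a five-membered ring. C4 carries O7, C1 carries O2, C5 carries the chlorine, and C9 carries the cyclopropyl group. Cut both bonds and C4 leaves with O7 alone, so C4-O7 rises to a triple bond. O10-C9 rises to a double bond. C1-C5 rises to a double bond. C5-C9 drops to a single bond. What leaves is `[C-]#[O+]`, and what stays is `O=C=C(Cl)C(=O)C1CC1`. As drawn, from left to right, this step is a loss of carbon monoxide from a furan-2,3-dione to an alpha-oxoketene.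

Now the open questions. How high is the barrier? Counted from where? At which level, and in which surroundings? I need a reference for the count. Unless something else is named, an energy here is an electronic energy at ωB97M-V/def2-TZVP on geometries from B3LYP-D3(BJ)/def2-SVP in the gas phase, and a barrier is counted from the reactant at its lowest located minimum. The calculation gives a barrier of 30.4 kcal/mol in electronic energy above the reactant at its lowest located minimum at ωB97M-V/def2-TZVP//B3LYP-D3(BJ)/def2-SVP in the gas phase.

Now the starting point. One molecule goes in, so I have no two partners and no complex to weigh against them. Is there a second count? I write down a barrier of 30.4 kcal/mol in electronic energy above the minimum at the reactant end of the path at ωB97M-V/def2-TZVP//B3LYP-D3(BJ)/def2-SVP in the gas phase.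

Next comes the level, with the geometries kept. The barrier in electronic energy above the reactant at its lowest located minimum in the gas phase, always with the saddle point and the minima on both sides as optimised at B3LYP-D3(BJ)/def2-SVP, comes to 30.9 kcal/mol at B3LYP-D3(BJ)/def2-SVP, 30.3 kcal/mol at B3LYP-D3(BJ)/6-31G(d), 30.6 kcal/mol at M06-2X/6-311+G(d,p), 38.2 kcal/mol at PBE0-D3(BJ)/def2-SVP and 30.4 kcal/mol at ωB97M-V/def2-TZVP. I take each one against the level of the geometries. Staying with the same functional, going from B3LYP-D3(BJ)/def2-SVP to B3LYP-D3(BJ)/6-31G(d)//B3LYP-D3(BJ)/def2-SVP, in electronic energy in the gas phase, moves the barrier, counted from the reactant at its lowest located minimum, by 0.6 kcal/mol, which counts as about the same. Changing the functional, going from B3LYP-D3(BJ)/def2-SVP to M06-2X/6-311+G(d,p)//B3LYP-D3(BJ)/def2-SVP, in electronic energy in the gas phase, moves the barrier, counted from the reactant at its lowest located minimum, by 0.3 kcal/mol, which counts as about the same. With another functional, going from B3LYP-D3(BJ)/def2-SVP to PBE0-D3(BJ)/def2-SVP//B3LYP-D3(BJ)/def2-SVP, in electronic energy in the gas phase, raises the barrier, counted from the reactant at its lowest located minimum, by 7.3 kcal/mol.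

Last come the surroundings. One solvent appears in two continuum models: going from the gas phase to a conductor-like polarizable continuum model of toluene at B3LYP-D3(BJ)/def2-SVP, in electronic energy, raises the barrier, counted from the reactant at its lowest located minimum, by 2.2 kcal/mol, and going from the gas phase to the SMD (solvation model based on density) continuum model of toluene at B3LYP-D3(BJ)/def2-SVP, in electronic energy, raises the barrier, counted from the reactant at its lowest located minimum, by 3.3 kcal/mol. The second solvent also appears in two: going from the gas phase to a conductor-like polarizable continuum model of acetonitrile at B3LYP-D3(BJ)/def2-SVP, in electronic energy, raises the barrier, counted from the reactant at its lowest located minimum, by 4.0 kcal/mol, and going from the gas phase to the SMD (solvation model based on density) continuum model of acetonitrile at B3LYP-D3(BJ)/def2-SVP, in electronic energy, raises the barrier, counted from the reactant at its lowest located minimum, by 5.5 kcal/mol.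

Where does the step lead? I note a reaction energy in electronic energy between the minima at the two ends of the path at B3LYP-D3(BJ)/def2-SVP in the gas phase that comes to 22.3 kcal/mol. I close on a reaction energy in electronic energy between the minima at the two ends of the path at ωB97M-V/def2-TZVP//B3LYP-D3(BJ)/def2-SVP in the gas phase that comes to 16.5 kcal/mol.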